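Take nothing on trust, and read the drawing atom by atom: `C[O:9][C:2]Cl.CC[SiH3:6]>>CC[SiH2:6][C@H:2](Cl)[O:9]C`. On the left, C2 has two neighbours only, a chlorine atom and the methoxy oxygen O9, with the methyl group one atom further out on O9. In the other partner, Si6 carries an ethyl group and three hydrogens, and of these three only one, called H6 here, is a reacting atom. The other two hydrogens are still on Si6 in the structure on the right. The chlorine atom and O9 are still on C2 there, and the ethyl group is still on Si6.

As drawn, from left to right, this step is an insertion of a singlet carbene into the Si-H bond of a hydrosilane.

Now the bonds, one by one, as the drawing has them. C2-Si6 forms. C2-H6 forms. Si6-H6 breaks. Two bonds form and one breaks, so C2 goes from two neighbours to four: chlorine, O9, Si6 and H6. That much can be counted by anyone with a pencil. A drawing carries bonds, and heights and distances have to come from the calculation. Two terms need fixing for that.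

The level is B3LYP-D3(BJ)/def2-SVP in the gas phase, the energies are given in electronic energy and a barrier is counted from the complex of the two partners, unless something else is named. Bond orders are Wiberg bond orders in the IAO basis.

Where, then, does the transition state lie on the path? The transition state is reached at 71% of the stretch of the path in which the bonds change. And what are the distances from C2 to Si6 and to H6 at that place, with Si6-H6 beside them? At 71% of the stretch of the path in which the bonds change, the electronic energy at B3LYP-D3(BJ)/def2-SVP in the gas phase is 11.5 kcal/mol above the complex of the two partners, with C2-Si6 at 2.08 Å (bond order 0.51), C2-H6 at 1.77 Å (0.33), Si6-H6 at 1.59 Å (0.57).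

How high is the climb to that geometry, at each of two levels? It comes out as a barrier of 11.5 kcal/mol at B3LYP-D3(BJ)/def2-SVP in the gas phase, in electronic energy, above the complex of the two partners, and beside it stands a barrier of 11.7 kcal/mol at ωB97M-V/def2-TZVP//B3LYP-D3(BJ)/def2-SVP in the gas phase, in electronic energy, above the complex of the two partners.

Can one figure say how far the three bonds have come at that saddle point? At the transition state the three forming and breaking bonds stand, on average, at 45% of their change in bond order; under 40% counts as early and over 60% as late, so it is central; the per cent of the stretch measures something else, the place on the way. The path has a single stage.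

What is left of Si6-H6 at the close of the stretch, and how much of C2-Si6 and C2-H6 is in place there? At 100% of the stretch of the path in which the bonds change, the electronic energy at B3LYP-D3(BJ)/def2-SVP in the gas phase is 21.5 kcal/mol below the complex of the two partners, with C2-Si6 at 1.94 Å (bond order 0.81), C2-H6 at 1.14 Å (0.89), Si6-H6 at 2.03 Å (0.05). The point at 100% of that stretch is not the path's end: its energy stands 36.6 kcal/mol above the minimum at the product end of the path. The step comes out with a reaction energy of -58.1 kcal/mol at B3LYP-D3(BJ)/def2-SVP in the gas phase, in electronic energy, between the minima at the two ends of the path.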